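Notes to self on the ring contraction `C=[C:7]1O[CH:5]=[C:4](C)[O:9]1>>C=[C:7]1O[CH:5]1[C:4](C)=[O:9]`. What the forecaster could see: the two drawn structures, the list of bonds that change, the method and the medium. What it could not see: any energy, any length, any bond order from the calculation.

Reading the structures as drawn. The reactant `C=[C:7]1O[CH:5]=[C:4](C)[O:9]1` is a five-membered ring with two ring oxygens, and C7 sits between them and carries an exocyclic methylene group. C4 bears the methyl group and is double-bonded to C5 inside the ring. In the product `C=[C:7]1O[CH:5]1[C:4](C)=[O:9]` C7 keeps the methylene group and one oxygen, and a three-membered ring has appeared. C7-C5 forms. C7-O9 breaks. C4-O9 rises to a double bond, which gives the acetyl group on C5. C4-C5 drops to a single bond. The reacting atoms C7, C5, C4 and O9 make a ring of four atoms at the transition state.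

Now the forecast. The forecaster pictured the step as a shift of C7 from O9 to C5 across the unit of three atoms between them. It reasoned that the five-membered reactant is comfortable and that the three-membered product with its exocyclic double bond is costly. The forecaster concluded that the step should run upward in energy, so the transition state should look like the product. The forecaster judged the methyl group on C4 to do next to nothing for the climb. It thought that the oxygen that stays on C7 would be the main help, and that it would keep C7 from becoming a bare cation. The forecaster argued that a shift of carbon through so small a ring should be intrinsically difficult, so it expected a high climb. For the geometry, the forecaster expected the new bond to have come a good way and the breaking bond to be stretched to nearly the same length. It reasoned that the breaking bond would stay the slightly shorter one since bonds from carbon to oxygen are inherently shorter.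

On to the calculation, geometry before energy. For reference, the new bond ends up with a C7-C5 distance of 1.45 Å at the product end of the path. The optimised saddle point has a C7-C5 distance of 1.89 Å at the transition state. The forecast of 2.00 Å for C7-C5 is 0.11 Å longer than the calculated value and counts as a hit. The bond that goes starts from a C7-O9 distance of 1.37 Å at the reactant end of the path. At the top of the path the structure shows a C7-O9 distance of 2.26 Å at the transition state. For this second length, the forecast of 1.95 Å for C7-O9 is 0.31 Å shorter than the calculated value. The guess that the breaking bond would stay slightly shorter than the new bond does not hold: at the transition state it is clearly longer.

Next question: how high is the climb? Convention for the energies: the level is ωB97M-V/def2-TZVP//B3LYP-D3(BJ)/def2-SVP in the gas phase and the energies are given in electronic energy, unless something else is named; a barrier is counted from the minimum at the reactant end of the path. The step ends with a reaction energy of 19.9 kcal/mol in electronic energy between the minima at the two ends of the path at ωB97M-V/def2-TZVP//B3LYP-D3(BJ)/def2-SVP in the gas phase. Computed for the climb itself is a barrier in electronic energy above the minimum at the reactant end of the path at ωB97M-V/def2-TZVP//B3LYP-D3(BJ)/def2-SVP in the gas phase that comes to 72.0 kcal/mol. The blind forecast of 44.0 kcal/mol for the barrier in electronic energy above the minimum at the reactant end of the path at ωB97M-V/def2-TZVP//B3LYP-D3(BJ)/def2-SVP in the gas phase lies 28.0 kcal/mol under the calculated value.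

Remaining question: where on the path does the saddle point sit? A word on definitions: the charges are IAO charges and the bond orders are of Wiberg's kind, in the IAO basis, at B3LYP-D3(BJ)/def2-SVP. Bond by bond, C7-C5 stands at 42% of its change in bond order at the transition state, and C7-O9 stands at 81% of its change in bond order. On average the two forming and breaking bonds stand at 62% of their change in bond order. As to position, the blind forecast that the transition state would be late holds: the transition state is late.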